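`N/[C:5](=N\O)[CH2:1][C-:3]=[NH2+:6]`

Look for C5-C3, the bond to make, and C5-C1, the bond to break, in this reaction: `N/[C:5](=N\O)[CH2:1][C-:3]=[NH2+:6]>>N/[C:5](=N\O)[C:3]([NH2:6])=[CH2:1]`. A carbon-carbon bond forms, a carbon-carbon bond breaks, a carbon-carbon single bond becomes a double bond and a carbon-nitrogen double bond becomes a single bond: this pattern the step shares with the other members of its class, steps that start from one molecule, all from a public data set, all recomputed alike. For the class it counts which bonds change and which of them share an atom, nothing else in the molecule; no member has more than 10 non-hydrogen atoms.

What are you looking at on the left? One open-chain molecule, neutral overall, with formal charges on two neighbouring atoms. C3 carries the formal negative charge and is double-bonded to N6, which carries the formal positive charge and two hydrogens. What else is attached to C3? The methylene carbon C1, which links it to C5. And C5? It bears an amino group and is double-bonded to the nitrogen of a hydroxyimino group. Where does the change happen, then? C5 trades its neighbour C1 for C3, one atom along the chain. At the saddle point C1, C3 and C5 form a three-membered ring, and N6 lies outside it. At C3 itself, C3-N6 drops to a single bond and C3-C1 rises to a double bond. What is new in the product? C3 now bears C5, an amino group at N6 and a double bond to a terminal methylene, C1, and neither formal charge remains.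

Barriers from the minimum at the reactant end of the path, in electronic energy, in the gas phase, on geometries optimised at B3LYP-D3(BJ)/def2-SVP. From B3LYP/def2-SVP to B3LYP-D3(BJ)/def2-SVP this step's barrier goes from 33.9 kcal/mol to 33.6 kcal/mol: by -0.3 kcal/mol. Over 137 steps of the class, computed alike, that change has a median of +0.2 kcal/mol; its middle eight tenths run from -0.4 kcal/mol to +0.6 kcal/mol: this step lies inside that span. The class's median move is small, +0.2 kcal/mol, so it is the allowance that counts; for a next step of this class computed alike, add the class's median to its barrier at B3LYP/def2-SVP and allow 0.6 kcal/mol either way for the barrier at B3LYP-D3(BJ)/def2-SVP: of the steps counted, eight of ten or more bear that out. With nothing added this step's barriers at B3LYP/def2-SVP and at B3LYP-D3(BJ)/def2-SVP lie 0.3 kcal/mol apart; the class's median added gives a sum of 34.1 kcal/mol, 0.5 kcal/mol away: within the allowance; on this step the median added makes the miss larger, not smaller. This step is itself among the 137 steps counted.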